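`[Pd+:4]([c:3]1c(C)c(c(n1C)C(NCc1c(cccc1)OCC(C)C)=O)CC)(<-[P:2](C(C)(C)C)(C(C)(C)C)C)<-[OH:5][B-:6]1([c:1]2ccc(F)cc2)OCCO1`

We begin with what stays the same on both sides of the arrow: the pyrrole ring hangs on Pd4 through C3, with a methyl on its nitrogen, a methyl and an ethyl on its carbons, and an amide arm whose nitrogen leads through a methylene to a benzene ring bearing an isobutoxy group ortho to that methylene. The glycol ester ring stays on B6, and O5 stays on B6 while giving its electrons to Pd4. Here is the step on the board: `[Pd+:4]([c:3]1c(C)c(c(n1C)C(NCc1c(cccc1)OCC(C)C)=O)CC)(<-[P:2](C(C)(C)C)(C(C)(C)C)C)<-[OH:5][B-:6]1([c:1]2ccc(F)cc2)OCCO1>>[Pd:4]([c:3]1c(C)c(CC)c(n1C)C(NCc1ccccc1OCC(C)C)=O)(<-[OH:5][B:6]1OCCO1)(<-[P:2](C(C)(C)C)(C)C(C)(C)C)[c:1]1ccc(cc1)F`.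

The drawing shows a transmetalation from a bound boronate. Pd4 carries di-tert-butylmethylphosphine through P2. A neural network potential named OrbMol v2 provided the coordinates and energies. Now we read the boron end of the start: B6 holds O5, both glycol oxygens and C1, and C1 belongs to a benzene ring carrying fluorine para to it. That fluorophenyl group is our traveller.

Which bonds does the traveller make and leave? Pd4-C1 forms and C1-B6 breaks. Where does C1 sit before it travels, and does it already touch the metal? The drawing leaves it out, but C1 bridges B6 and Pd4 from the start. And as the group crosses, what lies across palladium from what? At the saddle point C1 stands opposite P2, and O5 opposite C3.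

How far does the carbon travel toward the metal, and how far away from boron? In the first minimum Pd4-C1 is 2.34 Å, at the transition state 2.14 Å, in the second minimum 2.04 Å. In the first minimum C1-B6 is 1.64 Å, at the transition state 2.00 Å. Does boron change its shape as it lets the aryl group go? The total of the angles between the oxygens at B6 moves from 324° through 342° in the transition structure to 360°. How does the angle at palladium open as the bridge resolves? The angle C1-Pd4-O5 passes from 69° in the first minimum to 78° at the saddle point and to 87° in the second minimum. Does the line through the metal from the pyrrole carbon to the oxygen hold? The angle C3-Pd4-O5 reads 169° in the transition structure, against 169° in the first minimum and 172° in the second minimum. Does the bond to the pyrrole feel any of this? Pd4-C3 stays at 1.97 Å throughout. And what happens to the phosphorus as the aryl carbon settles across from it? Pd4-P2 moves from 2.27 Å through 2.33 Å at the saddle point to 2.40 Å.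

The potential was trained to match ωB97M-V with def2-TZVPD. What, then, does the crossing cost, and how do the two ends balance?

The scale is gas-phase electronic energy, from the first minimum. The crossing of C1 costs a barrier of 11.5 kcal/mol. One starting conformer stands behind the barrier. The end lies at 0.0 kcal/mol against the start, which counts as level. No further arrangement of the groups round palladium was computed.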